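Take the drawn structures and read off, with me, which groups sit on and next to the reacting atoms: `O=[c:2]1[o:5][c:9](-c2ccc(Cc3ccccc3)s2)[n:6][s:3]1>>O=[C:2]=[O:5].c1ccc(Cc2ccc([C:9]#[N+:6][S-:3])s2)cc1`. The step drawn here, read from left to right, is a loss of carbon dioxide from a 1,3,4-oxathiazol-2-one to a nitrile sulfide.

What sits on C9? A thiophene ring, joined to C9 through the thiophene carbon next to the thiophene sulfur. The other carbon next to that sulfur bears a benzyl group, a methylene link to a phenyl ring. And C2? It bears an exocyclic oxygen through a double bond, and it stands between O5 and S3. Now walk round the ring you have in front of you: C2, O5, C9, N6, S3, and back to C2. That makes five ring atoms. O5, N6 and S3 carry no substituent, and the thiophene on C9 is the one carbon substituent of the ring.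

Which bonds have to change? You can name them from the labels. Two bonds break: C9-O5 and S3-C2. Those two breaks open the ring on both sides of the pair C2 and O5, and that pair, with the exocyclic oxygen on C2, is the carbon dioxide on the right-hand side. C2-O5 is a single bond in the ring and rises to a double bond, so C2 now bears two double bonds to oxygen.

What is new in the other product? C9, N6 and S3 now form an open chain on the thiophene. C9-N6 is drawn as a triple bond, N6 bears a formal positive charge, and S3, bonded to N6 alone, bears a formal negative charge. One molecule stands on the left of the arrow and two on the right.

Both barriers count from the reactant at its lowest located minimum, at B3LYP-D3(BJ)/def2-SVP, with geometries and harmonic frequencies of that level, as an ideal gas at 298.15 K and 1 atm; in this class one molecule passes through the saddle point. Added here are the changes in zero-point energy and thermal enthalpy and the entropy term, which is minus the temperature times the change in entropy. This reaction's barrier: 33.5 kcal/mol in electronic energy, 29.5 kcal/mol in free energy; the correction is -4.0 kcal/mol. One molecule keeps its translation and nearly all its rotation: the entropy term alone comes to -2.5 kcal/mol. 197 reactions counted for the class: a median correction of -3.4 kcal/mol, four in five between -4.0 kcal/mol and -2.9 kcal/mol; here it lies at the lower end of that range. Taking 3.4 kcal/mol off the electronic barrier of each of these reactions gave the one in free energy to within 0.6 kcal/mol in at least four cases in five: the margin to keep. Here: 30.1 kcal/mol with the median correction, 29.5 kcal/mol by the calculation: 0.6 kcal/mol apart, inside the margin. With the geometries unchanged, a better level, ωB97M-V/def2-TZVP, gives this step an electronic barrier of 41.4 kcal/mol.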